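How far have the two new ring bonds come when this step reaches its transition state, and what does the climb there cost? The reaction as drawn is `CC[C:4]#[N+:3][N-:9]C.CC[N:6]=[C:2]=[S:8]>>CC[c:4]1[n:3][n:9](C)/[c:2](=[N:6]\CC)[s:8]1`. As drawn, from left to right, this step is a 1,3-dipolar cycloaddition of a nitrile imine to an isothiocyanate. Reading the drawing, partner A is `CC[C:4]#[N+:3][N-:9]C`, which bears N3, C4 and N9, and partner B is `CC[N:6]=[C:2]=[S:8]`, which bears C2, N6 and S8.

An ethyl group sits on C4, a methyl group sits on N9, and a second ethyl group sits on N6. Two bonds form, C4-S8 and N9-C2. S8-C2 drops to a single bond, and C4-N3 drops from a triple to a double bond. N6 stays outside the new ring, joined to C2. The product, `CC/N=c1/sc(CC)nn1C`, holds a five-membered ring.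

Do both new bonds grow in one event, or does the path pause on the way? The path has a single stage, with a single imaginary frequency of 325i cm-1. How long are the new bonds at the saddle point? The optimised structure has C4-S8 at 2.44 Å and N9-C2 at 2.31 Å at the transition state. For comparison, the step ends with C4-S8 measuring 1.76 Å at the product end of the path and N9-C2 measuring 1.40 Å.

Lengths are one gauge; bond orders are another. The charges are IAO charges and the bond orders are of Wiberg's kind, in the IAO basis, at B3LYP-D3(BJ)/def2-SVP. The bond order of C4-S8 at the transition state, 0.29, and that of N9-C2, 0.25, are about the same. The two forming bonds have made 25% of their change in bond order on average at the transition state, and the transition state is early. What of the bonds already present in the reactants? At this point we find a bond order of 1.36 for N3-N9 at the transition state, a bond order of 2.10 for C4-N3 and a bond order of 1.56 for S8-C2.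

Which partner hands electrons to which as the two molecules meet? On charge, partner A has given up 0.05 e of charge at the transition state, and partner B has taken up 0.05 e of charge at the transition state. What motion carries the system across the saddle point? In that motion, C4-S8 makes up 41% of the stretching of the two forming bonds in the imaginary mode, and N9-C2 makes up 59% of the stretching of the two forming bonds in the imaginary mode.

How high is the climb? Energies are given in free energy (harmonic, 1 atm) at ωB97X-D/def2-TZVP//B3LYP-D3(BJ)/def2-SVP in the gas phase, unless something else is named, and a barrier is counted from the separated molecules. The calculation gives a barrier of 24.7 kcal/mol at ωB97X-D/def2-TZVP//B3LYP-D3(BJ)/def2-SVP in the gas phase, in free energy (harmonic, 1 atm), above the separated molecules. Where does the step end? Its end point is a reaction energy of -35.8 kcal/mol at ωB97X-D/def2-TZVP//B3LYP-D3(BJ)/def2-SVP in the gas phase, in free energy (harmonic, 1 atm), between the separate, relaxed molecules of the two sides.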